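`N#Cc1ccc([C:9]2=[CH:8][C@@H:10]3[CH:4]=[CH:6][C@H:2]2[CH2:11][CH2:5]3)cc1`

Start with the bonds to be made and broken among C2, C4, C5, C6, C8, C9, C10 and C11 in `N#Cc1ccc([C:9]2=[CH:8][C@@H:10]3[CH:4]=[CH:6][C@H:2]2[CH2:11][CH2:5]3)cc1>>N#Cc1ccc(-[c:9]2[cH:8][cH:10][cH:4][cH:6][cH:2]2)cc1.[CH2:11]=[CH2:5]`. The step drawn here, read from left to right, is a retro-Diels-Alder loss of an alkene from a bicyclooctadiene to an arene.

Two bonds break: C10-C5 and C2-C11. Every other change falls on a bond already drawn, and the list of changes holds no bond between atoms that start out unconnected.

Take the reactant apart piece by piece. In `N#Cc1ccc([C:9]2=[CH:8][C@@H:10]3[CH:4]=[CH:6][C@H:2]2[CH2:11][CH2:5]3)cc1`, the two bridgehead carbons are C2 and C10, and each carries one hydrogen. Three two-carbon bridges link them. One bridge is C9 and C8, joined by a double bond. The second is C6 and C4, also joined by a double bond. The third is C11 and C5, two methylene carbons joined by a single bond. Going round, C2 is bonded to C9, C6 and C11, while C10 is bonded to C8, C4 and C5.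

The one substituent on the bicyclic frame sits on C9, an alkene carbon: a phenyl ring with a cyano group para to the point of attachment. C8, C4 and C6 each bear a hydrogen.

Now cut C10-C5 and C2-C11, and the molecule comes apart into two pieces of carbon framework. The methylene bridge leaves as ethene, `[CH2:11]=[CH2:5]`, and C11-C5 rises to a double bond. The remaining carbons C2, C9, C8, C10, C4 and C6 already make up a ring of six in the reactant, and that ring becomes the new benzene ring of `N#Cc1ccc(-[c:9]2[cH:8][cH:10][cH:4][cH:6][cH:2]2)cc1`, a cyanobiphenyl. In that ring C10-C8, C10-C4, C9-C2 and C2-C6 gain double-bond character. C8-C9 and C6-C4, drawn double on the left, end up as ring bonds of the arene on the right. The cyanophenyl group comes through with its own bonds untouched, and it is now the second ring of the biaryl product.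

The two breaking bonds have different surroundings as drawn. C2-C11 starts at the bridgehead next to C9, the carbon with the aryl group, and C10-C5 starts at the bridgehead next to C8, the carbon with a hydrogen.

A bond's progress is the share made of its change in Wiberg bond order from end to end of the path; the energies, electronic, in the gas phase, at B3LYP-D3(BJ)/def2-SVP, count from the minimum at the reactant end of the path. 29.3 kcal/mol up to the saddle point, -4.7 kcal/mol from end to end of the path. The saddle point has C10-C5 at 2.12 Å (bond order 0.46) and C2-C11 at 2.08 Å (bond order 0.49). 51%: so far, on the mean, the two breaking bonds have come at the saddle point; over 43 steps of the class, computed alike, the median is 50%, and the middle eight tenths run from 49% to 50%: this step lies at the upper edge of that span. These steps split at their median reaction energy, -10.3 kcal/mol: the more downhill half has its saddle points at a median of 49%, the other half at 50%: in this class the two halves do not part clearly; this step is of the less downhill half. Three classes, computed alike and ordered by their median reaction energies, each with that median and, behind it, the median of how far the bonds have come at its saddle points: an addition of a singlet carbene to an alkyne (a cyclopropene forms), 45 steps: -66.8 kcal/mol, 26%; this step's class, 43 steps: -10.3 kcal/mol, 50%; a 1,5-electrocyclisation of a vinyldiazo compound to a 3H-pyrazole, 58 steps: -2.4 kcal/mol, 41%. At the more reliable ωB97M-V/def2-TZVP the median reaction energy for the 1,5-electrocyclisation of a vinyldiazo compound to a 3H-pyrazole would be about -9 kcal/mol in place of -2.4 kcal/mol.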